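Where between reactant and product does the saddle point of this step lie?

The step as drawn: `c1ccc([N+:5](=[CH2:1])[O-:4])cc1.O=C(C(F)(F)F)[CH:2]=[CH2:7]>>O=C(C(F)(F)F)[C@@H:2]1[CH2:1][N:5](c2ccccc2)[O:4][CH2:7]1`. As drawn, from left to right, this step is a 1,3-dipolar cycloaddition of a nitrone to an alkene. Partner A is `[CH2:1]=[N+:5]([O-:4])c1ccccc1`, which bears C1, O4 and N5, and partner B is `[CH2:7]=[CH:2]C(=O)C(F)(F)F`, which bears C2 and C7.

Reading the structures: in partner A, N5 carries a phenyl ring and a formal positive charge. N5 is double-bonded to the methylene carbon C1 and singly bonded to O4, which carries the formal negative charge. In partner B, C2 carries the trifluoroacetyl group and is double-bonded to the terminal methylene carbon C7. Two bonds have to form, C1-C2 and O4-C7, and they close a ring of five atoms: C1, C2, C7, O4 and N5. C1-N5 drops to a single bond. C2-C7 drops to a single bond. So the open questions are these. How long are the new bonds at the saddle point, and how far has each one come? Which partner gives up electrons? What does it cost to bend each partner into shape?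

Geometry comes next. The optimised saddle point has 2.34 Å for C1-C2 and 1.90 Å for O4-C7 at the transition state. Against that stand C1-C2 measuring 1.57 Å at the product end of the path and O4-C7 measuring 1.44 Å. What motion does the saddle point carry? It has a single imaginary frequency of 334i cm-1, and of the stretching of the two forming bonds in the imaginary mode, C1-C2 makes up 50%.

For the electronic picture, bond orders are Wiberg bond orders in the IAO basis and charges are IAO charges, at B3LYP-D3(BJ)/def2-SVP. The bond order of O4-C7 at the transition state, 0.48, is larger than that of C1-C2, 0.28. C1-C2 has covered 27% of the way to its product bond order at the transition state, and O4-C7 has covered 46% of the way to its product bond order. The bonds of the old framework stand at a bond order of 1.43 for C1-N5, a bond order of 1.39 for C2-C7 and a bond order of 1.16 for N5-O4. On average the two forming bonds stand at 37% of their change in bond order, and the transition state is early. Is there any break along the way? In the calculation, along the path the bonds change in one stage.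

Which way does charge go? Here partner A has given up 0.13 e of charge at the transition state, and partner B has taken up 0.13 e of charge at the transition state. Frontier orbitals next: the gap from the HOMO of partner B to the LUMO of partner A at B3LYP-D3(BJ)/def2-SVP, 6.4 eV, is larger than the gap from the HOMO of partner A to the LUMO of partner B at B3LYP-D3(BJ)/def2-SVP, 3.5 eV.

Now the energies. Unless something else is named, barriers are counted from the complex of the two partners and given in electronic energy, in the gas phase, at ωB97M-V/def2-TZVP//B3LYP-D3(BJ)/def2-SVP. How high is the climb? In the calculation, on the geometries optimised at B3LYP-D3(BJ)/def2-SVP, the saddle point's and those of the minima on both sides, the barrier in electronic energy above the complex of the two partners in the gas phase comes to 5.1 kcal/mol at B3LYP-D3(BJ)/def2-SVP, 6.3 kcal/mol at B3LYP/6-31G(d), 7.1 kcal/mol at B3LYP-D3(BJ)/def2-TZVP, 8.4 kcal/mol at ωB97X-D/def2-TZVP and 7.2 kcal/mol at ωB97M-V/def2-TZVP.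

Bending each partner into shape has its price: the electronic distortion energy of partner A at B3LYP-D3(BJ)/def2-SVP in the gas phase, 9.0 kcal/mol, and that of partner B, 9.0 kcal/mol, are about the same. The two bent partners then meet with an electronic interaction energy of -23.5 kcal/mol between the two distorted partners at the transition state at B3LYP-D3(BJ)/def2-SVP in the gas phase.

Where does the step end? The path closes with a -29.6 kcal/mol reaction energy in electronic energy between the minima at the two ends of the path at ωB97M-V/def2-TZVP//B3LYP-D3(BJ)/def2-SVP in the gas phase.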